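A: Take `CC[C:9](=O)[O:6]/[C:4](C)=[N:7]/C(C)C>>CC[C:9](=O)[N:7](C(C)C)[C:4](C)=[O:6]`. C9 carries an ethyl group and a carbonyl oxygen, and O6 ties it to C4. C4 bears a methyl group and a double bond to N7, and N7 bears an isopropyl group.

B: Which bonds must change?

A: N7-C9 forms and O6-C9 breaks. C4-O6 rises to a double bond, and C4-N7 drops to a single bond. As drawn, from left to right, this step is a Mumm rearrangement.

B: What should that cost, judged from the drawing alone?

A: The forecaster reasoned that N7 would reach C9 at a poor angle. It reasoned, mistakenly, that the lone pair on N7 would be partly delocalized, though this imine lone pair lies in the plane, outside the π system. It took the carbonyl at C9 to be no strong electrophile either, probably wrongly, since an O-acyl imidate is an activated, anhydride-like acylating agent. One would expect the isopropyl group on N7 to get in the way of the new bond as well.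

B: And the energy balance?

A: The forecaster argued that a carbon-oxygen double bond would be worth more than a carbon-nitrogen double bond. It expected two carbonyls sharing the nitrogen lone pair to stabilise the product beyond the reactant. The step should therefore release energy.

B: So how high is the saddle point?

A: The setting, unless another is named: electronic energy, ωB97M-V/def2-TZVP//B3LYP-D3(BJ)/def2-SVP, the gas phase, with a barrier measured from the reactant at its lowest located minimum. There the calculation gives a 19.9 kcal/mol barrier at ωB97M-V/def2-TZVP//B3LYP-D3(BJ)/def2-SVP in the gas phase, in electronic energy, above the reactant at its lowest located minimum. The blind forecast of 30.0 kcal/mol for the barrier in electronic energy above the reactant at its lowest located minimum at ωB97M-V/def2-TZVP//B3LYP-D3(BJ)/def2-SVP in the gas phase turned out 10.1 kcal/mol too high.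

B: Does the kind of energy move that number?

A: With zero-point energy the saddle point stands at a 19.1 kcal/mol barrier at ωB97M-V/def2-TZVP//B3LYP-D3(BJ)/def2-SVP in the gas phase, in electronic energy with zero-point energy, above the reactant at its lowest located minimum. Enthalpy brings an 18.9 kcal/mol barrier at ωB97M-V/def2-TZVP//B3LYP-D3(BJ)/def2-SVP in the gas phase, in enthalpy, above the reactant at its lowest located minimum. Free energy yields a 19.9 kcal/mol barrier at ωB97M-V/def2-TZVP//B3LYP-D3(BJ)/def2-SVP in the gas phase, in free energy (harmonic, 1 atm), above the reactant at its lowest located minimum.

B: What about the soft vibrations?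

A: The treatment after Grimme places each vibration's entropy between that of a harmonic oscillator and that of a free rotor, the softer the vibration the closer to the rotor, while zero-point energy and enthalpy stay harmonic. That treatment yields a 19.5 kcal/mol barrier at ωB97M-V/def2-TZVP//B3LYP-D3(BJ)/def2-SVP in the gas phase, in free energy (low modes after Grimme, 1 atm), above the reactant at its lowest located minimum. The harmonic treatment at the other standard state yields a 19.9 kcal/mol barrier at ωB97M-V/def2-TZVP//B3LYP-D3(BJ)/def2-SVP in the gas phase, in free energy (harmonic, 1 M), above the reactant at its lowest located minimum. The low-mode treatment there comes to a 19.5 kcal/mol barrier at ωB97M-V/def2-TZVP//B3LYP-D3(BJ)/def2-SVP in the gas phase, in free energy (low modes after Grimme, 1 M), above the reactant at its lowest located minimum.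

B: And the same geometries at other levels?

A: The barrier in electronic energy above the reactant at its lowest located minimum in the gas phase, always with the saddle point and the minima on both sides as optimised at B3LYP-D3(BJ)/def2-SVP, comes to 18.2 kcal/mol at B3LYP-D3(BJ)/def2-SVP, 18.2 kcal/mol at B3LYP-D3(BJ)/6-31G(d), 19.5 kcal/mol at ωB97X-D/def2-TZVP and 19.9 kcal/mol at ωB97M-V/def2-TZVP. Set against B3LYP-D3(BJ)/def2-SVP, B3LYP-D3(BJ)/6-31G(d)//B3LYP-D3(BJ)/def2-SVP moves the barrier, counted from the reactant at its lowest located minimum, by 0.0 kcal/mol: the two values count as about the same; both barriers are in electronic energy in the gas phase. Set against B3LYP-D3(BJ)/def2-SVP, ωB97X-D/def2-TZVP//B3LYP-D3(BJ)/def2-SVP raises the barrier, counted from the reactant at its lowest located minimum, by 1.3 kcal/mol; both barriers are in electronic energy in the gas phase.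

B: Where does the step lead?

A: The step ends with a reaction energy of -14.2 kcal/mol at ωB97M-V/def2-TZVP//B3LYP-D3(BJ)/def2-SVP in the gas phase, in electronic energy, between the minima at the two ends of the path. It also shows a reaction energy of -15.9 kcal/mol at B3LYP-D3(BJ)/def2-SVP in the gas phase, in electronic energy, between the minima at the two ends of the path. It further shows a reaction energy of -12.0 kcal/mol at ωB97M-V/def2-TZVP//B3LYP-D3(BJ)/def2-SVP in the gas phase, in electronic energy, between the reactant and the product, each at its lowest located minimum. The blind forecast of -17.0 kcal/mol for the reaction energy in electronic energy between the reactant and the product, each at its lowest located minimum at ωB97M-V/def2-TZVP//B3LYP-D3(BJ)/def2-SVP in the gas phase turned out 5.0 kcal/mol too low.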